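`[n:7]1c(N(CC2CC2)CCC)n[n:2]([c:1]1-[c:3]1[cH:5]cc(Cl)c[c:4]1[O:6]C)C`
`c1c(c[c:13]([O:15]C)[c:11](-[c:8]2[n:12](c(=O)c(c([n:14]2)C)N(CCC)CCC)[CH:9](C)C)[c:16]1[CH3:10])C`

The moving part is one bond in each drawing: C3-C1 in `[n:7]1c(N(CC2CC2)CCC)n[n:2]([c:1]1-[c:3]1[cH:5]cc(Cl)c[c:4]1[O:6]C)C`, case A, and C11-C8 in `c1c(c[c:13]([O:15]C)[c:11](-[c:8]2[n:12](c(=O)c(c([n:14]2)C)N(CCC)CCC)[CH:9](C)C)[c:16]1[CH3:10])C`, case B. Which of the two takes the taller climb to turn? That is your question, and the drawings are the place to start. In each the step is the passage of two linked aromatic rings through a common plane. Put your finger on each bond before reading any figure. In both drawings it links a carbon of a benzene ring to a carbon that sits between two ring nitrogens, and in both the benzene carbon sits between two ring carbons. The partner ring is where they part: a triazole in case A, and in case B a pyrimidinone whose ring carbonyl carbon is bonded to N12. Out at the edges, case A has a chlorine on the benzene ring and an amino nitrogen bearing a propyl group and a cyclopropylmethyl group, while case B has a methyl group on the benzene ring and a dipropylamino group on its partner ring, beside a ring methyl group. The source of energies and coordinates is a neural network potential, OrbMol v2. With that in hand, take case A, and keep both rings in view as you follow the turn. Next to the axis of case A, C4 bears a methoxy group, C5 bears a hydrogen, N2 bears a methyl group and N7 is bare. Going through the plane brings C4 of case A past N7 and C5 past N2. Those are the atoms to watch as the rings go by each other. Barriers start from the first minimum, as gas-phase electronic energy. On that scale, the turn takes a 7.5 kcal/mol barrier for case A. Each barrier comes from one starting conformer only. Now follow the geometry along the path. The angle between the two ring planes of case A reads 2° in the transition state, against about 55° before the turn and about 60° after the turn. On the drawing, O6 is bonded to C4 and carries a methyl group. Where C4 of case A passes N7, O6···N7 closes to 2.62 Å in the transition structure. The end of case A lies 1.2 kcal/mol above the start. That completes the walk through case A. The potential stands in for ωB97M-V with def2-TZVPD. Case B gets the same walk, and its neighbours of the bond deserve a careful look. Next to the axis of case B, N12 bears a branched alkyl carbon, N14 is bare, C16 bears a methyl group and C13 bears a methoxy group. In the flat form of case B C16 lines up with N14, and C13 with N12. Here the path demands a climb of 30.3 kcal/mol to the saddle point for case B. The twist about C11-C8 of case B is about 75° before the turn, 22° at the saddle and about 75° after the turn. At the saddle point the torsion angle C16-C11-C8-N12 of case B comes to 153°. Find H10 on the methyl group at C16, and H9 on the carbon bonded to N12, which also bears two methyl groups. Where C16 of case B passes N14, the nearest approach is H10···N14 at 2.39 Å. At the saddle point, where C13 of case B meets N12, O15···H9 is down to 2.04 Å. At the saddle point the angle C13-C11-C8 of case B comes to 127°; it is 120° before the turn and 120° after the turn. C11-C8 of case B is 1.49 Å before the turn, 1.51 Å in the transition state and 1.49 Å after the turn. End minus start of case B comes to 0.0 kcal/mol, and the two count as level. Both turns are now on the page from start to end. Each molecule has a single located saddle point here, and others may exist. Now set the pair side by side, which answers your question. The barrier of case B is 22.8 kcal/mol higher than that of case A. Keep the drawings open as you read that figure, with the partner rings and the outer groups in view. These are different molecules, so a gap in barrier need not come from the axis alone.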